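`COC(=O)C[N:2]=[N+:7]=[N-:6].CC(=O)N[CH:3]=[CH2:1]`

The ring to keep in view at the saddle point holds five reacting atoms, N2, N7, N6, C3 and C1, and this is the step they belong to: `COC(=O)C[N:2]=[N+:7]=[N-:6].CC(=O)N[CH:3]=[CH2:1]>>COC(=O)C[N:2]1[N:7]=[N:6][C@@H:3](NC(C)=O)[CH2:1]1`.

Reading the left side: N2 carries the methylene that leads to the methyl ester group, and the chain runs N2, N7, N6, with a formal plus charge on N7 and a formal minus charge on N6. In the other molecule, C3 carries the nitrogen of the acetamido group, and C1 is the methylene end of the double bond. On the right side, N2 is joined to C1 and N6 is joined to C3. That closes a ring of five atoms in the product, and the formal charges are gone. Two bonds form, N2-C1 and N6-C3. C1-C3 drops to a single bond, and N2-N7 drops to a single bond as well. C3 now carries four different neighbours, so the product as drawn has a stereocentre there. The step drawn here, read from left to right, is a 1,3-dipolar cycloaddition of an azide to an alkene.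

The saddle point and the minima on both sides were optimised at B3LYP-D3(BJ)/def2-SVP in gas phase. Every other level is a single point on those geometries. My open questions: how high is the barrier at the geometry's own level? How far does that number differ at each of the other levels? And what does the reaction energy come to at each one?

For these notes, unless the sentence names something else, read every energy as electronic energy at B3LYP-D3(BJ)/def2-SVP in the gas phase and every barrier as measured from the separated molecules. The order I will keep is M06-2X/6-31G(d), then M06-2X/6-311+G(d,p), which shares its functional, then ωB97X-D/def2-SVP.

Shifts go down before the barriers themselves, one level at a time. First on the list, from B3LYP-D3(BJ)/def2-SVP to M06-2X/6-31G(d)//B3LYP-D3(BJ)/def2-SVP the barrier, counted from the separated molecules, rises by 4.1 kcal/mol; both barriers are in electronic energy in the gas phase. Second on the list, from B3LYP-D3(BJ)/def2-SVP to M06-2X/6-311+G(d,p)//B3LYP-D3(BJ)/def2-SVP the barrier, counted from the separated molecules, rises by 6.7 kcal/mol; both barriers are in electronic energy in the gas phase. Third on the list, from B3LYP-D3(BJ)/def2-SVP to ωB97X-D/def2-SVP//B3LYP-D3(BJ)/def2-SVP the barrier, counted from the separated molecules, rises by 5.2 kcal/mol; both barriers are in electronic energy in the gas phase.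

Now the heights, starting from the reference for those shifts. The calculation assigns this step a barrier of 10.9 kcal/mol at B3LYP-D3(BJ)/def2-SVP in the gas phase, in electronic energy, above the separated molecules. Keeping the same order, the next entry is a barrier of 15.0 kcal/mol at M06-2X/6-31G(d)//B3LYP-D3(BJ)/def2-SVP in the gas phase, in electronic energy, above the separated molecules. Then comes a barrier of 17.6 kcal/mol at M06-2X/6-311+G(d,p)//B3LYP-D3(BJ)/def2-SVP in the gas phase, in electronic energy, above the separated molecules. The entry that closes the list is a barrier of 16.1 kcal/mol at ωB97X-D/def2-SVP//B3LYP-D3(BJ)/def2-SVP in the gas phase, in electronic energy, above the separated molecules.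

The last question concerns the two ends of the drawn reaction, the product with its new ring against the two starting molecules. The step comes with a reaction energy of -29.6 kcal/mol at B3LYP-D3(BJ)/def2-SVP in the gas phase, in electronic energy, between the separate, relaxed molecules of the two sides. Next in the order stands a reaction energy of -37.1 kcal/mol at M06-2X/6-31G(d)//B3LYP-D3(BJ)/def2-SVP in the gas phase, in electronic energy, between the separate, relaxed molecules of the two sides. After that comes a reaction energy of -33.0 kcal/mol at M06-2X/6-311+G(d,p)//B3LYP-D3(BJ)/def2-SVP in the gas phase, in electronic energy, between the separate, relaxed molecules of the two sides. Closing the list is a reaction energy of -36.2 kcal/mol at ωB97X-D/def2-SVP//B3LYP-D3(BJ)/def2-SVP in the gas phase, in electronic energy, between the separate, relaxed molecules of the two sides.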